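`N#C/[CH:9]=[CH:5]\[CH:3]=[CH2:8].O=C/[CH:1]=[CH:6]/Cl`

Both reactions take the same chlorinated aldehyde, `O=C/[CH:1]=[CH:6]/Cl`, and the same four-carbon chain with two double bonds, running C8, C3, C5, C9. In both, two new bonds form, C8-C6 and C9-C1, and a six-membered carbon ring closes. C6-C1, C8-C3 and C5-C9 drop to single bonds, and C3-C5 rises to a double bond. One thing differs: C9 carries a cyano group in `[CH2:8]=[CH:3]/[CH:5]=[CH:9]\C#N` and a methoxy group in `C=C/C=C\OC`. The changed group therefore sits directly on a carbon that gains a bond. How high is the barrier with each group? How far apart are the carbons of each new bond at the transition state? What charge do the reacting carbons carry there?

For the energies, energies are given in electronic energy at ωB97M-V/def2-TZVP//B3LYP-D3(BJ)/def2-SVP in the gas phase, unless something else is named, and a barrier is counted from the separated molecules. Going from the methoxy member to the cyano member raises the barrier in electronic energy above the separated molecules at ωB97M-V/def2-TZVP//B3LYP-D3(BJ)/def2-SVP in the gas phase by 3.8 kcal/mol, from 18.1 kcal/mol to 21.9 kcal/mol.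

Now the transition states, where charges are IAO charges and bond orders are Wiberg bond orders in the IAO basis, at B3LYP-D3(BJ)/def2-SVP. Start with the new bond at the carbon that carries the group. The optimised structures have C9-C1 at 2.71 Å at the transition state of the cyano member, against C9-C1 at 2.68 Å at the transition state of the methoxy member. At the other end of the chain, C8-C6 at the transition state of the methoxy member, 1.99 Å, is longer than that bond at the transition state of the cyano member, 1.95 Å. Which of the two new bonds has come further in each member? C8-C6 is further along than C9-C1 at the transition state of the cyano member, and C8-C6 is further along than C9-C1 at the transition state of the methoxy member. As for the position on the path, the transition state is early in both members.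

Where does each reaction end? The reaction energy in electronic energy between the separate, relaxed molecules of the two sides at ωB97M-V/def2-TZVP//B3LYP-D3(BJ)/def2-SVP in the gas phase for the cyano member, -41.7 kcal/mol, is higher than that for the methoxy member, -43.2 kcal/mol. Beside the main barriers stands a second pair: the barrier in electronic energy above the separated molecules at B3LYP-D3(BJ)/def2-SVP in the gas phase for the cyano member, 14.3 kcal/mol, is higher than that for the methoxy member, 10.2 kcal/mol.

Now the charges, beginning at the carbon with the group. In the calculation, the charge on C9 at the transition state of the cyano member, -0.18 e, is more negative than that at the transition state of the methoxy member, 0.11 e. At the far end of the forming ring, the charge on C6 at the transition state of the methoxy member, -0.09 e, and that at the transition state of the cyano member, -0.09 e, are about the same. C1 is the carbon that bonds to C9: the charge on C1 at the transition state of the cyano member, -0.18 e, is more positive than that at the transition state of the methoxy member, -0.24 e. Does the charge on C1 go along with the barrier in this pair?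

In this pair the lower barrier in electronic energy above the separated molecules at ωB97M-V/def2-TZVP//B3LYP-D3(BJ)/def2-SVP in the gas phase goes with the more negative charge on C1 at the transition state.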